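A: Two trifluoromethyl groups sit on the reacting atoms here: `FC(F)(F)[C@H:8]([CH:7]=[CH2:3])[C@@H:9](C(F)(F)F)[CH:4]=[CH2:1]>>FC(F)(F)/[CH:8]=[CH:7]/[CH2:3][CH2:1]/[CH:4]=[CH:9]/C(F)(F)F`. One stands on C8, the other on C9, and C8 and C9 are bonded to each other. C8 also carries an alkene arm, with C7 next to it and C3 as the methylene end. C9 carries the matching arm, with C4 next to it and C1 as the methylene end.

B: Which bonds change as drawn?

A: C3-C1 forms, joining the two methylene ends. C8-C9 breaks. C7-C8 rises to a double bond, and C9-C4 rises to a double bond. C3-C7 drops to a single bond, and C4-C1 drops to a single bond. Each trifluoromethyl group ends up on an alkene carbon.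

A: The step drawn here, read from left to right, is a Cope rearrangement.

B: How high is the barrier, then? Which number carries that name? How far does it move with the level of theory, and how far with the medium?

A: Take the convention first: unless something else is named, barriers are counted from the reactant at its lowest located minimum and given in electronic energy, in the gas phase, at ωB97M-V/def2-TZVP//B3LYP-D3(BJ)/def2-SVP. The transition state computed for this step is a boat. The calculation finds a barrier that comes to 48.3 kcal/mol in electronic energy above the reactant at its lowest located minimum at ωB97M-V/def2-TZVP//B3LYP-D3(BJ)/def2-SVP in the gas phase.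

B: And on the same geometries with other levels?

A: Side by side, on the geometries optimised at B3LYP-D3(BJ)/def2-SVP, the saddle point's and those of the minima on both sides, the barrier in electronic energy above the reactant at its lowest located minimum in the gas phase comes to 40.0 kcal/mol at B3LYP-D3(BJ)/def2-SVP, 40.2 kcal/mol at B3LYP/6-31G(d), 38.0 kcal/mol at B3LYP-D3(BJ)/def2-TZVP, 47.1 kcal/mol at M06-2X/6-31G(d) and 48.3 kcal/mol at ωB97M-V/def2-TZVP.

B: What does each shift come to, against the level of the geometry itself?

A: Take the smaller basis first: going from B3LYP-D3(BJ)/def2-SVP to B3LYP/6-31G(d)//B3LYP-D3(BJ)/def2-SVP, in electronic energy in the gas phase, moves the barrier, counted from the reactant at its lowest located minimum, by 0.2 kcal/mol: the two values count as about the same (this shift includes the effect of dropping the dispersion correction). Next, going from B3LYP-D3(BJ)/def2-SVP to B3LYP-D3(BJ)/def2-TZVP//B3LYP-D3(BJ)/def2-SVP, in electronic energy in the gas phase, lowers the barrier, counted from the reactant at its lowest located minimum, by 2.0 kcal/mol. Then, going from B3LYP-D3(BJ)/def2-SVP to M06-2X/6-31G(d)//B3LYP-D3(BJ)/def2-SVP, in electronic energy in the gas phase, raises the barrier, counted from the reactant at its lowest located minimum, by 7.1 kcal/mol.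

B: Now the medium. What does a polar continuum do?

A: The barrier, counted from the reactant at its lowest located minimum, falls by 1.6 kcal/mol on the way from the gas phase into a conductor-like polarizable continuum model of acetonitrile, at B3LYP-D3(BJ)/def2-SVP, in electronic energy.

B: And the second model of that solvent?

A: The barrier, counted from the reactant at its lowest located minimum, falls by 2.0 kcal/mol on the way from the gas phase into the SMD (solvation model based on density) continuum model of acetonitrile, at B3LYP-D3(BJ)/def2-SVP, in electronic energy.

B: The other solvent?

A: The barrier, counted from the reactant at its lowest located minimum, moves by 0.8 kcal/mol on the way from the gas phase into a conductor-like polarizable continuum model of toluene, at B3LYP-D3(BJ)/def2-SVP, in electronic energy: the two values count as about the same. With its second model, the barrier, counted from the reactant at its lowest located minimum, falls by 1.4 kcal/mol on the way from the gas phase into the SMD (solvation model based on density) continuum model of toluene, at B3LYP-D3(BJ)/def2-SVP, in electronic energy.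

B: Where does the step lead?

A: The path ends with a -3.0 kcal/mol reaction energy in electronic energy between the minima at the two ends of the path at B3LYP-D3(BJ)/def2-SVP in the gas phase. The step has a -3.8 kcal/mol reaction energy in electronic energy between the minima at the two ends of the path at ωB97M-V/def2-TZVP//B3LYP-D3(BJ)/def2-SVP in the gas phase.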